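Which number is the barrier of this step, when one saddle point can be quoted as so many values?

Begin with the bonds in `COC(=O)[C:2]#[N+:9][S-:3].CC(C)C(=O)[CH:6]=[CH2:4]>>COC(=O)[C:2]1=[N:9][S:3][CH2:4][C@H:6]1C(=O)C(C)C`. C2-C6 and S3-C4 form, and neither exists on the left. C6-C4 drops to a single bond, and C2-N9 goes from the triple bond drawn on the left to the double bond drawn on the right. Nothing is drawn as broken outright: every atom stays attached to its old neighbours. The product holds a five-membered ring. The step drawn here, read from left to right, is a 1,3-dipolar cycloaddition of a nitrile sulfide to an alkene.

One saddle point separates the two sides, yet it carries several numbers. In which kind of energy is it quoted? From which zero is it counted? Let us fix a convention for both. The level is ωB97M-V/def2-TZVP//B3LYP-D3(BJ)/def2-SVP in the gas phase and the energies are given in electronic energy, unless something else is named; a barrier is counted from the separated molecules. On that convention, the computed saddle point stands at a barrier of 3.0 kcal/mol in electronic energy above the separated molecules at ωB97M-V/def2-TZVP//B3LYP-D3(BJ)/def2-SVP in the gas phase.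

Now walk through the kinds of energy, one at a time, keeping the separated molecules as the zero. With zero-point energy included, the calculation places the saddle point at a barrier of 4.0 kcal/mol in electronic energy with zero-point energy above the separated molecules at ωB97M-V/def2-TZVP//B3LYP-D3(BJ)/def2-SVP in the gas phase. The enthalpy of activation is the difference in enthalpy between the saddle point and its starting point, which takes in the vibrational and thermal energy of both at the chosen temperature. For this step, that quantity comes to a barrier of 3.6 kcal/mol in enthalpy above the separated molecules at ωB97M-V/def2-TZVP//B3LYP-D3(BJ)/def2-SVP in the gas phase.

Free energy is the next kind. Here the saddle point sits at a barrier of 16.9 kcal/mol in free energy (harmonic, 1 atm) above the separated molecules at ωB97M-V/def2-TZVP//B3LYP-D3(BJ)/def2-SVP in the gas phase. Treating the low modes separately gives a barrier of 17.9 kcal/mol in free energy (low modes after Grimme, 1 atm) above the separated molecules at ωB97M-V/def2-TZVP//B3LYP-D3(BJ)/def2-SVP in the gas phase. The standard state is the last setting to change. With the low-mode treatment kept, the figure is a barrier of 16.0 kcal/mol in free energy (low modes after Grimme, 1 M) above the separated molecules at ωB97M-V/def2-TZVP//B3LYP-D3(BJ)/def2-SVP in the gas phase. The harmonic treatment at that same standard state brings a barrier of 15.0 kcal/mol in free energy (harmonic, 1 M) above the separated molecules at ωB97M-V/def2-TZVP//B3LYP-D3(BJ)/def2-SVP in the gas phase.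

Now the zero. Two partners offer a second one. There, the saddle point stands at a barrier of 9.2 kcal/mol in electronic energy above the complex of the two partners at ωB97M-V/def2-TZVP//B3LYP-D3(BJ)/def2-SVP in the gas phase. With low modes treated separately, the same zero yields a barrier of 10.6 kcal/mol in free energy (low modes after Grimme, 1 atm) above the complex of the two partners at ωB97M-V/def2-TZVP//B3LYP-D3(BJ)/def2-SVP in the gas phase. How far apart do the two zeros lie? Counted from the complex of the two partners the barrier in electronic energy at B3LYP-D3(BJ)/def2-SVP in the gas phase is 8.4 kcal/mol higher than counted from the separated molecules. The depth of the complex is no sharp number here: in a double-zeta basis close partners borrow each other's basis functions, and that lowers both the complex and the transition state by a few kcal/mol against the separated molecules.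

Where does the step lead? The step has a reaction energy in electronic energy between the minima at the two ends of the path at B3LYP-D3(BJ)/def2-SVP in the gas phase that comes to -38.8 kcal/mol. The path shows a reaction energy in electronic energy between the minima at the two ends of the path at ωB97M-V/def2-TZVP//B3LYP-D3(BJ)/def2-SVP in the gas phase that comes to -49.6 kcal/mol.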